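`C[CH2:7][OH:3].C[C@H](c1ccccn1)[CH:1]=[O:8]>>C[CH:7]=[O:3].C[C@H](c1ccccn1)[CH2:1][OH:8]`

`C[CH2:7][OH:3].COC(=O)C[C@H](C)[CH:1]=[O:8]>>C[CH:7]=[O:3].COC(=O)C[C@H](C)[CH2:1][OH:8]`

The two reactions drawn here belong to one class: read from left to right, each is an uncatalysed transfer of two hydrogens from an alcohol to a carbonyl group.

One group is swapped between the two aldehydes, and it sits on the carbon bonded directly to the aldehyde carbon C1. In the 2-pyridyl member that group is a pyridine ring, six ring atoms with one nitrogen, joined through the ring carbon beside the nitrogen. In the (methoxycarbonyl)methyl member it is a methylene carbon carrying a methyl ester. The carbon that holds the group also holds a methyl group and one hydrogen in both members. That carbon is next to C1, an atom that gains a bond, and is not a reacting atom itself. The partner is ethanol both times, with O3 on C7, H3 on O3 and H7 on C7. In both members two bonds form, H7-C1 and H3-O8, and two bonds break, H7-C7 and O3-H3. C7-O3 rises to a double bond, and C1-O8 drops to a single bond. Ethanol ends as acetaldehyde. Each aldehyde ends as a primary alcohol, with C1 now carrying the former H7, O8 carrying the former H3, and the swapped group in its old place.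

Both members' barriers are counted from the separated molecules; the level and the medium stay the same throughout: B3LYP-D3(BJ)/def2-SVP, in the gas phase; at 1.0 kcal/mol or less a gap counts as too close to call; no structure is optimised anew for the other kind of energy: geometries and harmonic frequencies are those of B3LYP-D3(BJ)/def2-SVP; the zero-point-corrected energy is the electronic energy plus the zero-point energy of the harmonic vibrations.

For the 2-pyridyl member the barrier in electronic energy is 18.4 kcal/mol, for the (methoxycarbonyl)methyl member it is 19.9 kcal/mol; between the two lies a gap of 1.5 kcal/mol, the 2-pyridyl member being the lower.

The barriers in the zero-point-corrected energy are 15.8 kcal/mol for the 2-pyridyl member and 17.6 kcal/mol for the (methoxycarbonyl)methyl member, a gap of 1.8 kcal/mol with the 2-pyridyl member as the lower.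

With the change of the kind of energy the 2-pyridyl member's barrier moves by -2.6 kcal/mol and the (methoxycarbonyl)methyl member's by -2.3 kcal/mol; the gap, the (methoxycarbonyl)methyl member's barrier less the 2-pyridyl member's, goes from +1.5 kcal/mol to +1.8 kcal/mol: a move of 0.3 kcal/mol.

Among 250 counted pairs that 226 reactions of the class form, the same change of the kind of energy moves a barrier by 2.5 kcal/mol in the median and a pair's gap by 0.2 kcal/mol, sizes without sign; eight of ten gaps move by 0.3 kcal/mol or less; where the gap is called in electronic energy, in 136 pairs, the order holds in the zero-point-corrected energy in 118, turns in none and is too close to call in 18; this pair is among those counted.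

With a further pair of the class in view, take the gap in electronic energy as the estimate of the gap in the zero-point-corrected energy, usually to within 0.3 kcal/mol; the barriers themselves move at least twice as far: 2.5 kcal/mol in the median against 0.2 kcal/mol; none of these numbers says how accurate the harmonic treatment is.

The gap of this pair moves by 0.3 kcal/mol, which lies within the 0.3 kcal/mol of eight in ten; the order of the two holds, with the 2-pyridyl member the lower in electronic energy as in the zero-point-corrected energy.

How often such an estimate holds was counted on some computed cases of the class; for further cases it may hold less often.

Outside that comparison, on the same geometries, the more reliable ωB97M-V/def2-TZVP gives electronic barriers of 26.4 kcal/mol for the 2-pyridyl member and 29.0 kcal/mol for the (methoxycarbonyl)methyl member.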